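The bonds to be made and broken stand in the reaction as drawn: `C=CC[N+:4](=[CH2:5])[O-:8].CC[C:7]#[CH:1]>>C=CC[N:4]1[CH2:5][CH:1]=[C:7](CC)[O:8]1`. Two bonds form, C5-C1 and O8-C7, and no bond breaks. C5-N4 drops to a single bond and C1-C7 drops to a double bond. N4-O8 is drawn as a single bond on both sides.

What are the two partners? The left one, `C=CC[N+:4](=[CH2:5])[O-:8]`, is a nitrone. N4 bears a formal positive charge and carries a double bond to the methylene carbon C5, and O8 bears a formal negative charge. N4 also carries an allyl group, whose carbon-carbon double bond is drawn unchanged on both sides. The other partner, `[CH:1]#[C:7]CC`, is a terminal alkyne: C1 carries the hydrogen and C7 carries the ethyl group.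

Which end of the alkyne meets which end of the nitrone? The labels settle that. C5 joins the hydrogen-bearing C1, and O8 joins the ethyl-bearing C7, so the ethyl group ends up on a ring carbon bonded to oxygen.

What does the product look like? In `C=CC[N:4]1[CH2:5][CH:1]=[C:7](CC)[O:8]1` the atoms N4, C5, C1, C7 and O8 make up a ring of five as drawn. C5 is now a methylene group between N4 and C1, the double bond of the ring joins C1 and C7, and the allyl group stays on N4. Both formal charges of the nitrone are gone, and the product is drawn neutral.

How are these changes arranged along the path? Both new bonds form in the same step, and at the saddle point the reacting atoms form a ring of five atoms.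

Energies are electronic, at B3LYP-D3(BJ)/def2-SVP; the barrier is counted from the complex of the two partners; each number in a solvent rests on single points at the gas-phase geometries and is set against the gas phase; 0.5 kcal/mol or less counts as about the same. The calculation finds for this step a barrier of 14.3 kcal/mol in the gas phase.

In the conductor-like model acetonitrile raises the barrier by 1.9 kcal/mol and toluene raises it by 1.0 kcal/mol. In SMD acetonitrile raises the barrier by 1.2 kcal/mol and toluene raises it by 0.4 kcal/mol: the second counts as about the same as in the gas phase. Between the conductor-like model and SMD the barrier differs most for acetonitrile: by 0.7 kcal/mol, SMD's being the lower.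

By charge is meant the IAO charge. The labelled atoms are C5, N4 and O8 of the nitrone and C1 and C7 of the alkyne, and at them C5-C1 and O8-C7 form, C5-N4 drops to a single bond and C1-C7 drops to a double bond. At the transition state the labelled atoms bear 0.18 e less charge, signs aside, than at the reactant end of the path. Of every 100 steps computed alike whose labelled atoms bear over 0.10 e less charge, signs aside, at the transition state, acetonitrile in the conductor-like model lowers the barrier in 31, leaves it about the same in 35 and raises it in 34: this step is one of the 34 with the higher barrier; in SMD acetonitrile raises this step's barrier.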